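`CC(=O)/[CH:7]=[CH:4]/[CH:8]=[CH2:1].Fc1cccc([CH:6]=[O:9])c1`

Note to self on this step. The acetyl group sits on C7, one end of the diene, and C1 at the other end is a plain methylene. C4 and C8 lie between them, each carrying one hydrogen. On the other partner, C6 is the aldehyde carbon, O9 is its oxygen, and C6 carries the fluorine-bearing aryl ring.

As drawn: `CC(=O)/[CH:7]=[CH:4]/[CH:8]=[CH2:1].Fc1cccc([CH:6]=[O:9])c1>>CC(=O)[C@H:7]1[CH:4]=[CH:8][CH2:1][O:9][C@H:6]1c1cccc(F)c1`.

As drawn, from left to right, this step is a hetero-Diels-Alder reaction of a diene with a heterodienophile.

Two bonds form, C7-C6 and C1-O9, and this closes a six-membered ring. C6-O9 drops to a single bond, C7-C4 and C8-C1 drop to single bonds, and C4-C8 rises to a double bond. The transition state is endo, with the acetyl carbonyl s-cis to the C7-C4 double bond and the reacting atoms in a ring of six atoms.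

From the structures alone, the forecaster reasoned that an aldehyde carbonyl was a weak dienophile for a concerted cycloaddition. It expected the ketone on the diene and the fluorine on the ring to make a sensible pairing of polarity, probably a mistake, since both withdraw electrons and leave both partners electron-poor. The forecaster expected the cost of distorting the diene and the carbonyl to remain. For the overall energy, the forecaster reasoned that two pi bonds became two sigma bonds. It expected the loss of the strong carbon-oxygen pi bond to make this step less exothermic than an all-carbon case. The conjugation of the diene with the acetyl group would be lost too. The electronic energy should still run clearly downhill.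

Now for numbers: what follows is electronic energy at ωB97M-V/def2-TZVP on geometries from B3LYP-D3(BJ)/def2-SVP in the gas phase, with each barrier counted from the separated molecules, wherever nothing else is named. The calculation gives a barrier of 23.5 kcal/mol in electronic energy above the separated molecules at ωB97M-V/def2-TZVP//B3LYP-D3(BJ)/def2-SVP in the gas phase. As for that climb, the blind forecast of 27.0 kcal/mol for the barrier in electronic energy above the separated molecules at ωB97M-V/def2-TZVP//B3LYP-D3(BJ)/def2-SVP in the gas phase came out 3.5 kcal/mol too high.

Now the kinds of energy, one at a time. Next comes a barrier of 25.3 kcal/mol in electronic energy with zero-point energy above the separated molecules at ωB97M-V/def2-TZVP//B3LYP-D3(BJ)/def2-SVP in the gas phase. Enthalpy then gives a barrier of 24.4 kcal/mol in enthalpy above the separated molecules at ωB97M-V/def2-TZVP//B3LYP-D3(BJ)/def2-SVP in the gas phase.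

The quantity that enters a rate expression is the gap between the saddle point and its starting point, with enthalpy and the entropy term both included.

Here the step shows a barrier of 39.1 kcal/mol in free energy (harmonic, 1 atm) above the separated molecules at ωB97M-V/def2-TZVP//B3LYP-D3(BJ)/def2-SVP in the gas phase. Treating the low modes differently brings a barrier of 40.0 kcal/mol in free energy (low modes after Grimme, 1 atm) above the separated molecules at ωB97M-V/def2-TZVP//B3LYP-D3(BJ)/def2-SVP in the gas phase. Changing the standard state brings a barrier of 37.2 kcal/mol in free energy (harmonic, 1 M) above the separated molecules at ωB97M-V/def2-TZVP//B3LYP-D3(BJ)/def2-SVP in the gas phase. With both changes there is a barrier of 38.1 kcal/mol in free energy (low modes after Grimme, 1 M) above the separated molecules at ωB97M-V/def2-TZVP//B3LYP-D3(BJ)/def2-SVP in the gas phase.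

Then the starting point of the count. The two partners also form a complex, and from that minimum the step shows a barrier of 27.8 kcal/mol in electronic energy above the complex of the two partners at ωB97M-V/def2-TZVP//B3LYP-D3(BJ)/def2-SVP in the gas phase. Next to it stands a barrier of 28.9 kcal/mol in electronic energy with zero-point energy above the complex of the two partners at ωB97M-V/def2-TZVP//B3LYP-D3(BJ)/def2-SVP in the gas phase. Enthalpy gives a barrier of 27.4 kcal/mol in enthalpy above the complex of the two partners at ωB97M-V/def2-TZVP//B3LYP-D3(BJ)/def2-SVP in the gas phase. Free energy gives a barrier of 32.5 kcal/mol in free energy (harmonic, 1 atm) above the complex of the two partners at ωB97M-V/def2-TZVP//B3LYP-D3(BJ)/def2-SVP in the gas phase. The other standard state gives a barrier of 32.5 kcal/mol in free energy (harmonic, 1 M) above the complex of the two partners at ωB97M-V/def2-TZVP//B3LYP-D3(BJ)/def2-SVP in the gas phase. Treating the low modes differently gives a barrier of 31.1 kcal/mol in free energy (low modes after Grimme, 1 atm) above the complex of the two partners at ωB97M-V/def2-TZVP//B3LYP-D3(BJ)/def2-SVP in the gas phase.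

Last, where the step leads.

The step has a reaction energy that comes to -20.5 kcal/mol in electronic energy between the separate, relaxed molecules of the two sides at ωB97M-V/def2-TZVP//B3LYP-D3(BJ)/def2-SVP in the gas phase.

The path has a reaction energy that comes to -15.9 kcal/mol in electronic energy between the minima at the two ends of the path at ωB97M-V/def2-TZVP//B3LYP-D3(BJ)/def2-SVP in the gas phase.

The same path has a reaction energy that comes to -11.1 kcal/mol in electronic energy between the minima at the two ends of the path at B3LYP-D3(BJ)/def2-SVP in the gas phase.

The blind forecast of -22.0 kcal/mol for the reaction energy in electronic energy between the separate, relaxed molecules of the two sides at ωB97M-V/def2-TZVP//B3LYP-D3(BJ)/def2-SVP in the gas phase came out 1.5 kcal/mol too low, which counts as a hit.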